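`COC(=O)CC(C)(C)[C:7]#[CH:2].C[S:6][OH:5]`

You have two bonds to make here, C2-H5 and C7-S6, and one to break, O5-H5, and this is the reaction that asks for them: `COC(=O)CC(C)(C)[C:7]#[CH:2].C[S:6][OH:5]>>COC(=O)CC(C)(C)[C:7](=[CH2:2])[S@@:6](C)=[O:5]`. The step drawn here, read from left to right, is a syn addition of a sulfenic acid to an alkyne over five centres, giving the vinyl sulfoxide. What are you looking at on the left? The alkyne is a methyl ester whose chain ends in a triple bond: the ester carbonyl carbon is joined to a methylene group, that methylene to a carbon bearing two methyl groups, and that carbon to C7. C7 is triple-bonded to C2, the terminal carbon, which carries one hydrogen. The partner is a small sulfenic acid: S6 carries a methyl group and O5, and O5 carries H5. And on the right? You find one molecule. H5 passes from O5 to C2, which now stands as a methylene end with two hydrogens. C2-C7 is drawn as a double bond. What does C7 carry in the product? It bears C2, S6 and the carbon with the two methyl groups. And S6? It is bonded to its methyl group, to C7 and to O5, the sulfur-oxygen bond is drawn double, and the configuration at S6 is drawn as defined.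

The geometries come from B3LYP-D3(BJ)/def2-SVP and stay the same at both levels; electronic energies in the gas phase are used throughout; reaction energies are differences between the separate, relaxed molecules of the two sides. For this step the calculation gives a reaction energy of -15.8 kcal/mol at B3LYP/def2-SVP and of -27.3 kcal/mol at B3LYP-D3(BJ)/def2-SVP: the reaction energy shifts by -11.5 kcal/mol. In this class, with 289 steps counted, the same change of level shifts the reaction energy by -7.2 kcal/mol in the median, by -9.7 kcal/mol to -5.6 kcal/mol in eight of ten; among those counted, this step lies under that span. As to a further step of the class, the estimate of the reaction energy at B3LYP-D3(BJ)/def2-SVP is the value at B3LYP/def2-SVP less 7.2 kcal/mol, allowing 2.5 kcal/mol (how far the span above reaches from its median); such a margin covers the move from one level to the other and says nothing of the error left at the second. On this step: -15.8 kcal/mol less 7.2 kcal/mol gives -23.0 kcal/mol; at B3LYP-D3(BJ)/def2-SVP the calculation gives -27.3 kcal/mol, 4.3 kcal/mol away, outside the margin.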